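What changes, atom by atom, between the two sides of this step?

Let us begin at the reacting atoms in `C[C:1]#[N+:9][CH2-:4].CCN(C)[C:8]#[N:2]>>CCN(C)[C:8]1=[N:2][CH2:4][N:9]=[C:1]1C`. On the left, `[CH2-:4][N+:9]#[C:1]C` carries a methyl group on C1, and C4 is a methylene end with a formal negative charge, bonded to N9, which holds the formal positive charge. In `CCN(C)[C:8]#[N:2]`, C8 bears an amino nitrogen with one ethyl and one methyl group, and N2 is the terminal nitrogen, joined to C8 by a triple bond.

The step drawn here, read from left to right, is a 1,3-dipolar cycloaddition of a nitrile ylide to a nitrile.

On the right stands `CCN(C)[C:8]1=[N:2][CH2:4][N:9]=[C:1]1C`, a neutral five-membered ring made of C1, C8, N2, C4 and N9. Two bonds are new: C1-C8 links the two carbons that carry the methyl and amino groups, and C4-N2 links the methylene end to the terminal nitrogen. No atom leaves its partner, and no bond is lost outright. C8-N2, triple on the left, is a double bond in the ring. The triple bond that the central nitrogen of the ylide has on the left is also a double bond on the right. C4 is now a ring methylene between two nitrogens, and neither it nor N9 bears a formal charge.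

Both levels are run on one set of geometries, from B3LYP-D3(BJ)/def2-SVP; by reaction energy is meant the difference between the separate, relaxed molecules of the two sides; all energies are electronic energies in the gas phase. From M06-2X/def2-TZVP to ωB97M-V/def2-TZVP this step's reaction energy goes from -68.6 kcal/mol to -72.7 kcal/mol: a shift of -4.1 kcal/mol. For this class (39 counted steps), shifts run from -4.1 kcal/mol to -3.3 kcal/mol in eight cases of ten, with a median of -3.8 kcal/mol; this step is among those counted and lies at the lower end of that span. On a further step of the class, take 3.8 kcal/mol off the value at M06-2X/def2-TZVP, and the result estimates its reaction energy at ωB97M-V/def2-TZVP, usually to within 0.5 kcal/mol (how far the span above reaches from its median); such a margin covers the move from one level to the other and says nothing of the error left at the second. Applied to this step, the rule turns -68.6 kcal/mol into -72.4 kcal/mol (less 3.8 kcal/mol), against -72.7 kcal/mol at ωB97M-V/def2-TZVP; 0.3 kcal/mol apart, inside the margin.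

How often such an estimate holds was counted on some computed cases of the class; for further cases it may hold less often.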